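Which bonds have to be made and broken, named by their atom labels, in `[CH:2]#[N+:3][NH-:4].c1coc([CH:9]=[O:8])n1>>c1coc([C@@H:9]2[NH:4][N:3]=[CH:2][O:8]2)n1`, and what sits at the reacting atoms?

As drawn, from left to right, this step is a 1,3-dipolar cycloaddition of a nitrile imine to a carbonyl group.

The new bonds are C2-O8 and N4-C9, and no bond is lost outright. C2-N3 drops to a double bond, and O8-C9 drops to a single bond. On the left, the nitrile imine `[CH:2]#[N+:3][NH-:4]` is a chain of three heavy atoms: C2 carries one hydrogen and a triple bond to N3, N3 carries the formal positive charge, and N4, at the far end, carries one hydrogen and the formal negative charge. Its partner `[O:8]=[CH:9]c1ncco1` is an aldehyde: C9 carries one hydrogen, a double bond to O8, and a five-membered ring of three carbons, one oxygen and one nitrogen, attached through the ring carbon that lies between the ring oxygen and the ring nitrogen. On the right stands one neutral molecule, `[CH:2]1=[N:3][NH:4][C@@H:9](c2ncco2)[O:8]1`, with a second five-membered ring made up of C9, N4, N3, C2 and O8. In it C9 is a stereocentre bearing hydrogen, O8, N4 and the other ring, and both formal charges are gone.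

The energies are electronic, in the gas phase; by reaction energy is meant the difference between the separate, relaxed molecules of the two sides; the two levels differ in how the energy is computed, not in the structures: the geometries are those of B3LYP-D3(BJ)/def2-SVP. At M06-2X/def2-TZVP this step's reaction energy is -55.2 kcal/mol; at ωB97M-V/def2-TZVP it is -56.9 kcal/mol: a shift of -1.7 kcal/mol. In this class, with 67 steps counted, the same change of level shifts the reaction energy by -2.0 kcal/mol in the median, by -2.9 kcal/mol to -1.3 kcal/mol in eight of ten; this step, one of those counted, lies inside that span. On a further step of the class, take 2.0 kcal/mol off the value at M06-2X/def2-TZVP, and the result estimates that step's reaction energy at ωB97M-V/def2-TZVP, allowing 0.9 kcal/mol, as far as that span reaches from the median; that margin is on the change of level alone. For this step the rule yields -55.2 kcal/mol less 2.0 kcal/mol, that is -57.2 kcal/mol; at ωB97M-V/def2-TZVP the calculation gives -56.9 kcal/mol; the two values lie 0.3 kcal/mol apart, inside the margin.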